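`C#CC[CH2:1][NH:4][CH:5]=[O:8]`

The bond to be made, O8-C1, and the bond to be broken, N4-C1, are read off the labelled reaction `C#CC[CH2:1][NH:4][CH:5]=[O:8]>>[H]/[N:4]=[CH:5]/[O:8][CH2:1]CC#C`. A class here gathers steps in which the same bonds change; in this step a carbon-oxygen bond forms, a carbon-nitrogen bond breaks, a carbon-nitrogen single bond becomes a double bond and a carbon-oxygen double bond becomes a single bond; its fellow members are steps that start from one molecule, from two public data sets, recomputed here. The class takes in which changing bonds share an atom and leaves out all else in a structure; in size the members go up to 10 non-hydrogen atoms. The reactant is a secondary formamide: N4 carries one hydrogen, the formyl carbon C5 and the methylene carbon C1, and C5 carries one hydrogen and a double bond to O8. C1 is the end of a four-carbon chain: besides N4 it bears two hydrogens and a second methylene group, and that group leads on to a terminal alkyne. One molecule enters the step, and the butynyl chain is the group that changes its place: C1 leaves N4 and attaches to O8 of the same formyl unit. N4 and O8 are both bonded to C5 in the reactant. At the saddle point the reacting atoms C1, N4, C5 and O8 form a ring of four atoms. C5-N4 rises to a double bond and O8-C5 drops to a single bond. The product is an imidate: O8 now bears C5 and C1, N4 bears C5 and one hydrogen, and C5 bears O8, N4 and one hydrogen. On geometries from B3LYP-D3(BJ)/def2-SVP throughout: electronic energies in the gas phase, with barriers from the minimum at the reactant end of the path. From B3LYP-D3(BJ)/def2-SVP to ωB97M-V/def2-TZVP this step's barrier goes from 73.7 kcal/mol to 74.9 kcal/mol: by +1.2 kcal/mol. The class's own record, 122 steps computed alike: a median move of -1.3 kcal/mol, eight of ten from -2.6 kcal/mol to +2.0 kcal/mol: this step lies inside that span. The class moves by -1.3 kcal/mol in the median, by less than its allowance; on a single step the median may help or not; for a next step computed alike expect the barrier at ωB97M-V/def2-TZVP within 3.3 kcal/mol of its barrier at B3LYP-D3(BJ)/def2-SVP plus the class's median: in the class itself that held for eight of ten or more of the steps. With nothing added this step's barriers at B3LYP-D3(BJ)/def2-SVP and at ωB97M-V/def2-TZVP lie 1.2 kcal/mol apart; with the median added the sum reads 72.4 kcal/mol and misses by 2.5 kcal/mol: within the allowance; for this one step adding the median widens the miss. This step is one of the 122 steps counted.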